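`C=C[N:2]=[N+:8]=[N-:4].CC[C:1](C)=[CH2:9]`

How high is the barrier when this azide meets this alkene, and what do the two molecules give?

At the saddle point the bonds change in a ring of five atoms, N2, N8, N4, C9 and C1, and the reaction that brings them into that ring is `C=C[N:2]=[N+:8]=[N-:4].CC[C:1](C)=[CH2:9]>>C=C[N:2]1[N:8]=[N:4][CH2:9][C@:1]1(C)CC`. As drawn, from left to right, this step is a 1,3-dipolar cycloaddition of an azide to an alkene.

Take the left-hand molecule. It is an azide, a chain of three nitrogens, N2, N8 and N4, with a vinyl group on N2. The two carbons of that vinyl group carry no label, and their double bond is drawn on both sides of the arrow. As drawn, N2 is double-bonded to N8 and N8 is double-bonded to N4. N8 carries the formal positive charge and N4 the formal negative charge.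

The other molecule is an alkene, with C1 and C9 joined by its double bond. C9 is a methylene end with two hydrogens. C1 has no hydrogen and bears a methyl group and an ethyl group.

Now the bonds. Two bonds form, N2-C1 and N4-C9, and each end of the nitrogen chain binds one alkene carbon: N2, with its vinyl group, binds the substituted carbon C1, and N4 binds the methylene end C9. C1-C9 drops to a single bond, and N2-N8 drops to a single bond. N8-N4 is drawn double on both sides of the arrow. The formal charges on N8 and N4 are absent from the right-hand structure.

The product has a new five-membered ring, closed by N2-C1 and N4-C9. N2 now bears the vinyl group, N8 and C1. C1 bears N2, C9, the methyl group and the ethyl group, and it is drawn as a stereocentre. C9 holds its two hydrogens between C1 and N4.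

Counted from the separated molecules; in this class two molecules meet at the saddle point; all at B3LYP-D3(BJ)/def2-SVP in the gas phase, the geometries and harmonic frequencies too. Vibrations keep half a quantum each even at absolute zero: the zero-point energy; its change on the way to the saddle point goes into the barrier. 13.6 kcal/mol in electronic energy, 14.4 kcal/mol with zero-point energy: a correction of +0.8 kcal/mol. 470 reactions counted for the class: a median correction of +1.1 kcal/mol, four in five between +0.9 kcal/mol and +1.4 kcal/mol. What to try on a further reaction of the class: add 1.1 kcal/mol, allow a margin of 0.3 kcal/mol; at least four cases in five stayed inside that. 13.6 kcal/mol plus 1.1 kcal/mol makes 14.7 kcal/mol; computed: 14.4 kcal/mol; the gap, 0.3 kcal/mol, lies inside the margin.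

How often such an estimate holds was counted on some computed cases of the class; for further cases it may hold less often.

On the same geometries the more reliable ωB97M-V/def2-TZVP gives this step an electronic barrier of 20.6 kcal/mol.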